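The bonds to be made and broken are read from the atom labels of the reaction as drawn: `CC(=O)[N-:5][N+:3](C)=[CH2:8].COC[C:9]#[CH:6]>>COC[C:9]1=[CH:6][N:5](C(C)=O)[N:3](C)[CH2:8]1`. The step drawn here, read from left to right, is a 1,3-dipolar cycloaddition of an azomethine imine to an alkyne. On the left stand two molecules. The azomethine imine `CC(=O)[N-:5][N+:3](C)=[CH2:8]` is a chain of three atoms, C8, N3 and N5, with a formal positive charge on N3 and a formal negative charge on N5. C8 is a methylene end, double-bonded to N3. N5 bears an acetyl group, and N3 bears a methyl group. The alkyne `COC[C:9]#[CH:6]` is terminal: C6 carries the hydrogen, and C9 carries a methoxymethyl group. On the right stands one molecule, `COC[C:9]1=[CH:6][N:5](C(C)=O)[N:3](C)[CH2:8]1`, with a five-membered ring and no formal charges. Two new bonds appear in it. C8-C9 forms between the methylene end of the azomethine imine and the substituted alkyne carbon. N5-C6 forms between the nitrogen bearing the acetyl group and the terminal alkyne carbon. No bond is lost outright. C8-N3 drops to a single bond, and the formal charges on N3 and N5 are gone. C9-C6 drops from a triple to a double bond. Everything here is at B3LYP-D3(BJ)/def2-SVP in the gas phase, the geometries and harmonic frequencies too; the class is one in which two molecules become one; both reaction energies are taken between the separate, relaxed molecules of the two sides, the reactant side's energy being taken off the product side's. This step's reaction energy is -67.3 kcal/mol in electronic energy and -62.8 kcal/mol with zero-point energy: a correction of +4.5 kcal/mol. Every vibration keeps some energy even at absolute zero, its zero-point energy; where two molecules join, part of their translation and rotation turns into new vibrations, which add to the product side's zero-point energy. Over 22,029 computed steps of every class in which two molecules become one (up to 28 non-hydrogen atoms), the median correction is +4.5 kcal/mol, four in five from +3.4 kcal/mol to +5.6 kcal/mol; a step of an unknown class can go by this: add 4.5 kcal/mol to its electronic reaction energy, give or take 1.1 kcal/mol. That margin comes from the classes counted, most of them cycloadditions, and holds less often outside them. The 137 steps counted for this class have their median correction at +4.4 kcal/mol, and four in five of the corrections lie between +4.0 kcal/mol and +4.7 kcal/mol; the step told here stands inside that range. To estimate the reaction energy with zero-point energy of a further step of this class, add 4.4 kcal/mol to its electronic reaction energy and allow 0.4 kcal/mol, as far as that range reaches from the median; such a margin covers the correction alone and says nothing of how accurate either reaction energy is. On this step the rule by the count of molecules gives -62.8 kcal/mol, which is the computed value to the tenth. The class's rule on this step: -67.3 kcal/mol plus 4.4 kcal/mol gives -62.9 kcal/mol, 0.1 kcal/mol from the computed -62.8 kcal/mol, inside the class's margin of 0.4 kcal/mol; of the two the rule by the count of molecules lands nearer.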